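`[CH:1]#[N+:4][NH-:8].c1coc([C:2]#[CH:5])n1>>c1coc(-[c:2]2[nH:8][n:4][cH:1][cH:5]2)n1`

`[CH:1]#[N+:4][NH-:8].Fc1c(F)c(F)c([C:2]#[CH:5])c(F)c1F>>Fc1c(F)c(F)c(-[c:2]2[nH:8][n:4][cH:1][cH:5]2)c(F)c1F`

The pair shown is made of two reactions of a single class: each time, from left to right as drawn, a 1,3-dipolar cycloaddition of a nitrile imine to an alkyne.

In both members the same nitrile imine stands on the left-hand side, with the atom chain C1, N4, N8: C1 carries a hydrogen and a triple bond to N4, N4 a formal positive charge, and N8 a hydrogen and a formal negative charge. Its partner on that side is in each case an alkyne with a hydrogen on C5 and a triple bond between C5 and C2. The right-hand side of each member is a single uncharged molecule built on a ring of five atoms, running C2, N8, N4, C1, C5 and back to C2. Two bonds form in both members, C1-C5 and N8-C2, and they close that ring. No bond between labelled atoms breaks. C1-N4 and C5-C2 are gone as triple bonds, and each of these atom pairs remains bonded within the new ring; the formal charges on N4 and N8 are gone as well.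

The one group that is changed sits on C2. In the oxazol-2-yl member it is a ring of five atoms holding an oxygen and a nitrogen, joined through the ring carbon between these two. In the pentafluorophenyl member it is a benzene ring bearing five fluorine atoms, joined through its sixth carbon. C2 is an atom whose bonds change, and the group stands directly on it on both sides: on the left-hand side as the substituent of the alkyne, on the right-hand side as a substituent of the new ring, where C2 is bonded to N8 and C5.

Neither the kind of energy nor the level changes: each number is an electronic reaction energy at B3LYP-D3(BJ)/def2-SVP; the same structures, those optimised in the gas phase, are used in both media; a difference of 1.0 kcal/mol or less is too close to call; above that, the lower reaction energy is the more negative or less positive one; right-hand side less left-hand side, taken between the separate, relaxed molecules of the two sides: that is either member's reaction energy.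

For the reaction energy in the gas phase the calculation returns -116.2 kcal/mol for the oxazol-2-yl member and -112.6 kcal/mol for the pentafluorophenyl member; the two differ by 3.6 kcal/mol, with the oxazol-2-yl member the lower.

The oxazol-2-yl member has a reaction energy of -112.7 kcal/mol in a conductor-like polarizable continuum model of acetonitrile, the pentafluorophenyl member one of -109.9 kcal/mol: a difference of 2.8 kcal/mol, and the oxazol-2-yl member lies lower.

Subtracting the oxazol-2-yl member's reaction energy from the pentafluorophenyl member's gives the energy of a formal exchange: the pentafluorophenyl member's reaction forwards, the oxazol-2-yl member's backwards.

The step from the gas phase to the conductor-like model of acetonitrile changes the reaction energy of the oxazol-2-yl member by +3.5 kcal/mol and that of the pentafluorophenyl member by +2.7 kcal/mol; with its sign, the difference is +3.6 kcal/mol before and +2.8 kcal/mol after the change, 0.8 kcal/mol apart.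

The count for this class covers 190 pairs built from 199 reactions: this change of medium shifts a reaction energy by 1.4 kcal/mol and the difference within a pair by 0.6 kcal/mol, median sizes; in eight pairs out of ten the difference changes by at most 1.3 kcal/mol; ranking is possible in the gas phase for 136 pairs: in the conductor-like model of acetonitrile the ranking comes out the same in 119, opposite in none, too close to call in 17; the pairs counted for the class include this pair.

Looking ahead to the next pair of this class, the difference in the conductor-like model of acetonitrile can be put equal to the one in the gas phase, a rule that is off by 1.3 kcal/mol or less eight times out of ten; of the 136 ranked pairs the ranking survives in 119; one reaction energy alone shifts by 1.4 kcal/mol in the median, at least double the 0.6 kcal/mol of a difference; what is measured is the change of medium, not the error of the continuum model.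

In this pair the difference changes by 0.8 kcal/mol, within the rule's 1.3 kcal/mol; the oxazol-2-yl member stays the lower member, in the gas phase and in the conductor-like model of acetonitrile.

How often such an estimate holds was counted on some computed cases of the class; for further cases it may hold less often.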